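I begin with the bonds of this step: `[CoH:5]<-1(<-[CH2:1]=[CH:4]1[C@@]1(CO)[C@H]([C@H]([C@H](c2ccc3n2ncnc3N)O1)F)O)(<-[C-]#[O+])(<-[C-:3]#[O+])<-[C-]#[O+]>>[Co:5](<-[C-]#[O+])(<-[C-]#[O+])(<-[C-:3]#[O+])[C@H:4]([CH3:1])[C@]1(CO)O[C@H]([C@H](F)[C@@H]1O)c1ccc2n1ncnc2N`. C1-H5 forms, and Co5-H5 and Co5-C1 pass into an agostic contact. What happens here is a hydride shift from cobalt to the end carbon of a bound alkene. What sits on the metal? At the start Co5 carries three carbon monoxide ligands. H5 and the alkene sit on Co5 beside them. C4 carries an oxygen ring with a hydroxymethyl group, a fluorine, a hydroxyl and a fused amino heterocycle. This is one step of the cycle, from a complex taken as formed. I note my limits. No other reactive group of the molecule was tried. One arrangement of the ligands was computed. All three points were calculated with paired spins, as a singlet. Both geometries and energies come from a neural network potential, OrbMol v2; OrbMol v2 was fitted to ωB97M-V/def2-TZVPD, and a small network trained at that level on similar steps corrected both geometries and energies. The forecast comes next.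

The forecaster saw the drawing, the kind of step, the method and a note on the starting form, but no number. The forecaster reasoned that turning the alkene on the metal would cost much of the barrier, as the turn gave up electron donation from the metal, which the carbonyls also drew on. It judged the hydrogen transfer itself easy, with a weak Co5-H5 bond and a mildly hydridic hydrogen moving readily to the unhindered C1. It expected an unsaturated alkyl held by an agostic contact from the new methyl group. It reasoned that the saddle point would keep Co5-H5 nearly intact, with C1-H5 well short of complete bond formation. It expected the quaternary ring carbon bonded to C4 to add some strain, and it judged that the oxygen, hydroxyl and fluorine substituents slightly favoured the metal at C4. Overall, it expected a modest increase over a simple alkene.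

Now I turn to the calculation. How far must I climb? Energies are gas-phase electronic energy, counted from the first minimum. The calculation finds a saddle point 6.6 kcal/mol above the start. The barrier rests on one initial conformer. On the barrier the forecaster gave 13.0 kcal/mol, which is 6.4 kcal/mol too high. And where do I end up? End minus start comes to -0.6 kcal/mol, and the two count as level. The electronic energies hold no zero-point energy, while a hydrogen moves in this step.

Now the moving hydrogen. At the saddle point C1-H5 is 1.66 Å, in the product form 1.17 Å. For C1-H5 in the transition state the guess was 1.68 Å, 0.02 Å too long. I follow its old bond next. Co5-H5 is 1.46 Å in the reactant form, 1.50 Å in the transition state and 1.75 Å in the product form. The forecast of 1.53 Å for Co5-H5 at the transition state was 0.03 Å too long. Then I follow the metal and the end carbon. Co5-C1 runs from 2.07 Å through 2.12 Å in the transition structure to 2.21 Å. I check the alkene bond. In the reactant form C4-C1 is 1.39 Å, at the saddle point 1.40 Å, in the product form 1.50 Å. What does C4 do on the metal? Co5-C4 runs from 2.09 Å in the transition state to 1.97 Å in the product form. I look at the marked carbonyl too. At the saddle point Co5-C3 is 1.79 Å; it is 1.84 Å in the reactant form and 1.78 Å in the product form. Two angles describe the saddle point for me. The angle Co5-H5-C1 is 84° at the saddle, and the angle C4-Co5-H5 is 88° at the saddle.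

How does the alkene begin? The alkene starts turned across the bond from Co5 to H5 and must line up on the way. Does a ligand change its place? At the start C3 stands opposite H5 on Co5, and at the end it stands beside H5. What holds the end together? At the end H5 and C1 are held by Co5 in an agostic contact that is not drawn. Which carbon ends on cobalt was set by the drawing and not found by the calculation.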